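`C[C:1](N)([O:3]O)[CH2:4][CH3:7]`

Which of the bonds C1-C7, C4-O3, C4-C7 and C1-O3 form and which break in the step `C[C:1](N)([O:3]O)[CH2:4][CH3:7]>>C[C:1](N)([CH3:7])[CH2:4][O:3]O`?

The steps classed with this one are steps that start from one molecule, taken from two public data sets and computed anew; they share one pattern of bonds with it: a carbon-carbon bond forms, a carbon-oxygen bond forms, a carbon-carbon bond breaks and a carbon-oxygen bond breaks. The class takes in which changing bonds share an atom and leaves out all else in a structure; in size the members go up to 10 non-hydrogen atoms.

In the reactant `C[C:1](N)([O:3]O)[CH2:4][CH3:7]` the carbon chain is unbranched and four carbons long, with C1 and C4 as its two inner atoms. C1 carries four groups: a methyl group, an amino group, the hydroperoxy group, attached through O3, and an ethyl group, attached through its methylene carbon C4. C7 is the methyl end of that ethyl group, and O3 carries the second oxygen, which ends in a hydrogen. Four bonds have to change among these four labelled atoms. C1-O3 breaks, and the hydroperoxy group is lost from C1. C4-C7 breaks, and the methyl group C7 is lost from C4. C4-O3 forms, and the hydroperoxy group is attached at C4. C1-C7 forms, and the methyl group is attached at C1. At the saddle point the reacting atoms C1, O3, C4 and C7 form a ring of four atoms. In the product `C[C:1](N)([CH3:7])[CH2:4][O:3]O` the skeleton branches at C1, which now bears two methyl groups beside the amino group and C4, and C4 now bears the hydroperoxy group through O3.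

The two barriers are taken from the minimum at the reactant end of the path; one level serves throughout, B3LYP-D3(BJ)/def2-SVP in the gas phase, for geometries and harmonic frequencies too; in this class one molecule passes through the saddle point. Zero-point energy is what a molecule's vibrations keep at absolute zero; a barrier takes in its change from starting point to saddle point. A correction of -4.2 kcal/mol leads from this step's barrier of 89.6 kcal/mol in electronic energy to 85.4 kcal/mol with zero-point energy. 92 steps counted for the class: a median correction of -4.3 kcal/mol, four in five between -5.2 kcal/mol and -3.1 kcal/mol; this step's correction lies inside that range. An estimate for a further step of the class: its electronic barrier with 4.3 kcal/mol taken off, give or take 1.2 kcal/mol; at least four counted steps in five bear that out. Here: 89.6 kcal/mol less 4.3 kcal/mol leaves 85.3 kcal/mol, against 85.4 kcal/mol computed: 0.1 kcal/mol apart, inside the margin.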